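`N#CC[N:5]=[N+:3]=[N-:6].COC(OC)[C:1]#[CH:2]`

What can be read off the drawing before any number is allowed in? The azide `N#CC[N:5]=[N+:3]=[N-:6]` carries a cyanomethyl group on N5, and its terminal atom is N6. It meets an alkyne that has a hydrogen on C2 and the varied group on C1. In `C#CC(OC)OC` that group is dimethoxymethyl; in `C#Cc1c(F)c(F)c(F)c(F)c1F` it is pentafluorophenyl. The reaction as drawn is `N#CC[N:5]=[N+:3]=[N-:6].COC(OC)[C:1]#[CH:2]>>COC(OC)[c:1]1[n:6][n:3][n:5](CC#N)[cH:2]1`. N5-C2 and N6-C1 form, and a ring of five atoms closes. The one change therefore sits directly on C1, an atom that takes up a new bond.

What should such a group do to the barrier? The forecaster reasoned that the cyano group would drain electron density from the azide. It reasoned, mistakenly, that the reaction would then lean on an alkyne that accepts electrons easily; draining an azide in fact shifts its preference towards an alkyne that donates them. The forecaster judged the dimethoxymethyl group a mild activator at best. The forecaster thought the pentafluorophenyl ring would lower the empty orbital of the alkyne substantially. The forecaster expected the pentafluorophenyl member to have the lower barrier by a definite gap.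

Unless something else is named, barriers are counted from the separated molecules and given in electronic energy, in the gas phase, at ωB97M-V/def2-TZVP//B3LYP-D3(BJ)/def2-SVP. On the order of the two barriers, the blind forecast that the pentafluorophenyl member would have the lower barrier does not hold: the barrier in electronic energy above the separated molecules at ωB97M-V/def2-TZVP//B3LYP-D3(BJ)/def2-SVP in the gas phase for the dimethoxymethyl member, 18.2 kcal/mol, is lower than that for the pentafluorophenyl member, 19.3 kcal/mol. The blind forecast of 2.0 kcal/mol for the gap by which the pentafluorophenyl member would lie below the other, both barriers taken in electronic energy above the separated molecules at ωB97M-V/def2-TZVP//B3LYP-D3(BJ)/def2-SVP in the gas phase, came out 3.1 kcal/mol too large. How large is the difference between the members? In the calculation, the barrier in electronic energy above the separated molecules at ωB97M-V/def2-TZVP//B3LYP-D3(BJ)/def2-SVP in the gas phase of the dimethoxymethyl member lies 1.1 kcal/mol below that of the pentafluorophenyl member.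

What do the two transition states look like? By bond order is meant the Wiberg bond order in the IAO basis, by charge the IAO charge, at B3LYP-D3(BJ)/def2-SVP. The varied group stands on C1. The bond to ask about next is N6-C1, and beside it N5-C2. How far have these two come, and what charge sits on their atoms at the substituted end? The two members are about the same in the mean share of their change in bond order that the two forming bonds have made, the charge on N6 and the charge on C1, all at the transition state. Where on the path do the two saddle points sit? The transition state is early in both members.

Does either member favour one forming bond over the other? Within the dimethoxymethyl member, N6-C1 and N5-C2 are about equally far along at the transition state of the dimethoxymethyl member. For the evenness of the two bonds across the pair, the synchronicity at the transition state of the dimethoxymethyl member, 0.98, is larger than that at the transition state of the pentafluorophenyl member, 0.88.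

What of the other end of the azide, the atom that binds C2? The charge on N5 at the transition state of the dimethoxymethyl member, -0.22 e, is more negative than that at the transition state of the pentafluorophenyl member, -0.19 e. Its partner in that bond appears as C2 with a charge of -0.17 e at the transition state of the dimethoxymethyl member, beside C2 with a charge of -0.15 e at the transition state of the pentafluorophenyl member.

Where does the step end? The reaction energy in electronic energy between the separate, relaxed molecules of the two sides at ωB97M-V/def2-TZVP//B3LYP-D3(BJ)/def2-SVP in the gas phase for the pentafluorophenyl member, -73.1 kcal/mol, is higher than that for the dimethoxymethyl member, -76.9 kcal/mol. The calculation supplies one further pair of barriers to set beside the first: the barrier in electronic energy above the separated molecules at B3LYP-D3(BJ)/def2-SVP in the gas phase for the dimethoxymethyl member, 12.5 kcal/mol, is lower than that for the pentafluorophenyl member, 13.9 kcal/mol.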